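A: Start from the drawing, `N#Cc1ccc([C:7]([S:3][CH2:8][CH:1]=[CH2:5])=[CH2:4])cc1`. C7 carries the aryl ring, whose far end holds the cyano group, and it also carries S3 and the methylene end C4. S3 is tied to an allyl group through C8.
B: And the product, `N#Cc1ccc([C:7](=[S:3])[CH2:4][CH2:5][CH:1]=[CH2:8])cc1`?
A: C4-C5 forms and S3-C8 breaks. C7-S3 rises to a double bond, as does C8-C1, while C4-C7 drops to a single bond, as does C1-C5. The reacting atoms make a ring of six atoms at the transition state, a chair.
B: What would one say about the height before any number?
A: The forecaster reasoned that no charges are made or destroyed, so that the cost should lie in stretching the bond to sulfur while the new carbon-carbon contact is partly made. It thought that this weak, long bond should make the shift easier than with oxygen. The aryl group was expected to help somewhat through conjugation with the developing thiocarbonyl, and the cyano group was expected to help a little too.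
B: And the energy of reaction?
A: The forecaster argued that the new double bond to sulfur is weak, so that only a mild release should remain. It reasoned that the thiocarbonyl would gain conjugation with the ring, while the styrene-like conjugation of the reactant would be lost.
B: Fix the convention.
A: Here it is: unless something else is named, an energy here is an electronic energy at ωB97M-V/def2-TZVP on geometries from B3LYP-D3(BJ)/def2-SVP in the gas phase, and a barrier is counted from the reactant at its lowest located minimum. For this saddle point the calculation finds a barrier of 25.5 kcal/mol in electronic energy above the reactant at its lowest located minimum at ωB97M-V/def2-TZVP//B3LYP-D3(BJ)/def2-SVP in the gas phase.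
B: The height, then: the blind forecast of 25.0 kcal/mol for the barrier in electronic energy above the reactant at its lowest located minimum at ωB97M-V/def2-TZVP//B3LYP-D3(BJ)/def2-SVP in the gas phase was 0.5 kcal/mol too low, which counts as a hit.
A: The blind forecast of -5.0 kcal/mol for the reaction energy in electronic energy between the separate, relaxed molecules of the two sides at ωB97M-V/def2-TZVP//B3LYP-D3(BJ)/def2-SVP in the gas phase was 3.3 kcal/mol too low.
B: Which other kinds of energy are there?
A: Going from electronic energy to electronic energy with zero-point energy at B3LYP-D3(BJ)/def2-SVP in the gas phase moves the barrier, counted from the reactant at its lowest located minimum, by 0.0 kcal/mol, which counts as about the same. Next, going from electronic energy to enthalpy at B3LYP-D3(BJ)/def2-SVP in the gas phase moves the barrier, counted from the reactant at its lowest located minimum, by 0.7 kcal/mol, which counts as about the same. The harmonic free energy yields a barrier of 26.4 kcal/mol in free energy (harmonic, 1 atm) above the reactant at its lowest located minimum at ωB97M-V/def2-TZVP//B3LYP-D3(BJ)/def2-SVP in the gas phase.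
B: With the low modes treated otherwise?
A: That leaves a barrier of 26.2 kcal/mol in free energy (low modes after Grimme, 1 atm) above the reactant at its lowest located minimum at ωB97M-V/def2-TZVP//B3LYP-D3(BJ)/def2-SVP in the gas phase.
B: The standard state?
A: For a dissolved species the free energy refers to an agreed concentration of one mole per litre, where a gas refers to an agreed pressure. On that footing one has a barrier of 26.2 kcal/mol in free energy (low modes after Grimme, 1 M) above the reactant at its lowest located minimum at ωB97M-V/def2-TZVP//B3LYP-D3(BJ)/def2-SVP in the gas phase.
B: Same geometries, other levels?
A: With the saddle point and the minima on both sides kept as optimised at B3LYP-D3(BJ)/def2-SVP, the barrier in electronic energy above the reactant at its lowest located minimum in the gas phase comes to 18.7 kcal/mol at B3LYP-D3(BJ)/def2-SVP, 22.7 kcal/mol at M06-2X/6-311+G(d,p), 18.9 kcal/mol at PBE0-D3(BJ)/def2-SVP, 25.0 kcal/mol at ωB97X-D/6-311+G(d,p) and 25.5 kcal/mol at ωB97M-V/def2-TZVP.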